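`C[C@:7]1(F)[CH:6]=[CH:8][O:9]1>>C/[C:7](F)=[CH:6]\[CH:8]=[O:9]`

`CC(C)(C)[C@:7]1(C)[CH:6]=[CH:8][O:9]1>>CC(C)(C)/[C:7](C)=[CH:6]/[CH:8]=[O:9]`

Each of the two reactions drawn here, read from left to right, is a four-electron ring opening of a 2H-oxete.

One group separates these two structures: C7 bears a fluorine in the fluoro member and a tert-butyl group in the tert-butyl member. The other group on C7, a methyl, is the same in both. Each reactant is a four-membered ring of three carbons and one oxygen, with a carbon-carbon double bond in the ring. C7 is bonded to O9 and to C6, C6 is double-bonded to C8, and C8 is bonded to O9. In both members the ring opens as O9-C7 breaks. O9-C8 rises to a double bond, C6-C7 rises to a double bond, and C8-C6 drops to a single bond. The changed group sits directly on C7, an atom that loses a bond. Each product is an open-chain unsaturated aldehyde, with O9 as the carbonyl oxygen on C8 and the two groups of C7 on an alkene carbon.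

Which barrier is the lower is said only for gaps over 1.0 kcal/mol; the kind of energy and the level stay the same throughout: electronic energy, at B3LYP-D3(BJ)/def2-SVP; no structure is optimised anew in the solvent model: the geometries are the gas-phase ones; for either member a barrier is the height above the reactant at its lowest located minimum.

In the gas phase the barrier is 19.7 kcal/mol for the fluoro member and 23.9 kcal/mol for the tert-butyl member: the fluoro member has the lower one, by 4.2 kcal/mol.

The fluoro member comes to a barrier of 19.4 kcal/mol in a conductor-like polarizable continuum model of toluene, the tert-butyl member to one of 22.6 kcal/mol: the two lie 3.2 kcal/mol apart, and the fluoro member has the lower barrier.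

The barriers move by -0.3 kcal/mol for the fluoro member and by -1.3 kcal/mol for the tert-butyl member between the gas phase and the conductor-like model of toluene; the gap, the tert-butyl member's barrier less the fluoro member's, goes from +4.2 kcal/mol to +3.2 kcal/mol: a move of 1.0 kcal/mol.

Across 368 counted pairs of 264 reactions in this class, a single barrier moves by a median of 1.0 kcal/mol, the gap of a pair by a median of 0.2 kcal/mol, signs left aside; eight of ten gaps keep within 0.5 kcal/mol; the order that is called in the gas phase, in 296 pairs, stands in the conductor-like model of toluene in 289, is turned round in none and is too close to call in 7; this pair is among those counted.

Where a further pair of the class comes in, what the gap is in the gas phase serves as the estimate in the conductor-like model of toluene, and 0.5 kcal/mol is what eight of ten keep within; the barriers themselves move at least twice as far: 1.0 kcal/mol in the median against 0.2 kcal/mol; none of these numbers says how accurate the continuum model is.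

For this pair the gap's move is 1.0 kcal/mol: beyond the 0.5 kcal/mol of eight in ten; the fluoro member has the lower barrier in the gas phase and in the conductor-like model of toluene alike: the order holds.

How often such an estimate holds was counted on some computed cases of the class; for further cases it may hold less often.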